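`CC(C)/[CH:6]=[S+:9]/[O-:1].C[C:5](C=O)=[CH2:3]>>CC(C)[C@@H:6]1[S:9][O:1][CH2:3][C@@:5]1(C)C=O`

`CC(C)/[CH:6]=[S+:9]/[O-:1].C[C:5](C(=O)C(F)(F)F)=[CH2:3]>>CC(C)[C@@H:6]1[S:9][O:1][CH2:3][C@@:5]1(C)C(=O)C(F)(F)F`

The two reactions shown share their class: either one, taken from left to right as drawn, is a 1,3-dipolar cycloaddition of a sulfine (a thiocarbonyl oxide) to an alkene.

One swap separates the two: the formyl member has a formyl group on C5, the trifluoroacetyl member a trifluoroacetyl group there, which amounts to the hydrogen on the carbonyl carbon replaced by a trifluoromethyl group. Left-hand side, either member: two separate molecules. One is the sulfine, with an isopropyl group and a hydrogen on C6, a double bond C6-S9, and O1 on S9, formal plus on S9 and formal minus on O1. The other is the alkene, a methylene end C3 double-bonded to C5, which carries a methyl group and the varied group. Right-hand side, either member: one neutral molecule, a five-membered ring running C6, S9, O1, C3, C5 and back to C6, with C6 and C5 drawn as stereocentres. New on the right: C6-C5 and O1-C3. These two bonds form in each member, and they close the ring. Gone on the right: the double bonds between C6 and S9 and between C5 and C3. C6-S9 drops to a single bond, and so does C5-C3. The varied group sits directly on C5, one of the atoms whose bonds change, on both sides: on an alkene carbon at the left, on a ring carbon next to C6 and C3 at the right. Its carbonyl carbon is the atom bonded to C5; in the trifluoroacetyl member the three fluorines stand one carbon beyond that.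

The structures of reactants and products were optimised once, at B3LYP-D3(BJ)/def2-SVP, and both levels use them; the four reaction energies are electronic energies, computed for the gas phase; lower means more negative or less positive, and a lower member is named only where the two differ by more than 1.0 kcal/mol; either member's reaction energy is a difference between the separate, relaxed molecules of the two sides: right-hand side less left-hand side.

At B3LYP-D3(BJ)/def2-SVP the reaction energy of the formyl member is -37.3 kcal/mol and that of the trifluoroacetyl member -39.6 kcal/mol; the difference comes to 2.3 kcal/mol, and the lower value belongs to the trifluoroacetyl member.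

At B3LYP-D3(BJ)/def2-TZVP, -18.6 kcal/mol is computed as the reaction energy of the formyl member, -19.3 kcal/mol as that of the trifluoroacetyl member; neither is named as the lower, since 0.7 kcal/mol is too close to call.

The difference, the trifluoroacetyl member's reaction energy less the formyl member's, is what a formal exchange would cost or give: the trifluoroacetyl member's reaction forwards together with the formyl member's backwards.

On going from B3LYP-D3(BJ)/def2-SVP to B3LYP-D3(BJ)/def2-TZVP the reaction energy of the formyl member shifts by +18.7 kcal/mol, the one of the trifluoroacetyl member by +20.3 kcal/mol; the difference was -2.3 kcal/mol and becomes -0.7 kcal/mol: a change of 1.6 kcal/mol.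

The count for this class covers 480 pairs built from 376 reactions: the median sizes are 18.3 kcal/mol for the shift of a reaction energy and 0.6 kcal/mol for the change of a difference; in eight pairs out of ten the change stays at 1.5 kcal/mol or less; ranking is possible at B3LYP-D3(BJ)/def2-SVP for 374 pairs: at B3LYP-D3(BJ)/def2-TZVP the ranking comes out the same in 329, opposite in 2, too close to call in 43; this pair was itself counted.

Given a further pair from this class, no correction is applied: the difference at B3LYP-D3(BJ)/def2-SVP is taken over at B3LYP-D3(BJ)/def2-TZVP, and eight times out of ten that misses by 1.5 kcal/mol or less; in 329 of the 374 ranked pairs the lower member stays the same; single reaction energies are shifted at least twice as much, 18.3 kcal/mol against 0.6 kcal/mol in the median; whether either level is right in itself, these counts do not say.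

Held against that rule, this pair's difference changes by 1.6 kcal/mol, outside the rule's 1.5 kcal/mol; the ranking that can be given at B3LYP-D3(BJ)/def2-SVP, with the trifluoroacetyl member lower, is too close to call at B3LYP-D3(BJ)/def2-TZVP.

How often such an estimate holds was counted on some computed cases of the class; for further cases it may hold less often.

B3LYP-D3(BJ)/def2-TZVP puts the reaction energies too high: on the same geometries ωB97M-V/def2-TZVP gives -29.3 kcal/mol for the formyl member and -30.6 kcal/mol for the trifluoroacetyl member.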